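`CC(=O)[N-:7]/[N+:9](C)=[N:2]/C.FC(F)(F)[C:8]#[CH:5]`

Student: When these two molecules join into one ring, what number do I write down for the step, and what margin do I keep on a further step?

Tutor: N7, N9, N2, C5 and C8 are the five atoms of the ring in which the bonds change, and the reaction as drawn is `CC(=O)[N-:7]/[N+:9](C)=[N:2]/C.FC(F)(F)[C:8]#[CH:5]>>CC(=O)[N:7]1[N:9](C)[N:2](C)[CH:5]=[C:8]1C(F)(F)F`. The step drawn here, read from left to right, is a 1,3-dipolar cycloaddition of an azimine to an alkyne.

The reactant side holds two molecules. The azimine, `CC(=O)[N-:7]/[N+:9](C)=[N:2]/C`, has a chain of three nitrogens. N7 at one end bears the negative formal charge and an acetyl group. The middle atom, N9, bears the positive formal charge and a methyl group. N2 at the other end is joined to N9 by a double bond and carries the second methyl group. The alkyne, `FC(F)(F)[C:8]#[CH:5]`, has the triple bond C5-C8: C5 bears a hydrogen, and C8 bears the trifluoromethyl group.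

The product side holds one molecule, `CC(=O)[N:7]1[N:9](C)[N:2](C)[CH:5]=[C:8]1C(F)(F)F`. Two bonds are new there: N2-C5 forms at the hydrogen-bearing end of the alkyne, and N7-C8 forms at the end with the trifluoromethyl group. N2-N9 drops to a single bond. C5-C8 goes from a triple to a double bond, the one multiple bond of the ring. No drawn bond breaks. The formal charges on N7 and N9 are gone in the product, which is neutral at every atom.

For both reaction energies the reactant side's energy is taken off the product side's: a difference between the separate, relaxed molecules of the two sides; the geometries, the harmonic frequencies and the energies all come from one level, B3LYP-D3(BJ)/def2-SVP in the gas phase; throughout this class two molecules become one; each species counts as an ideal gas at 1 atm, 298.15 K. The electronic reaction energy of this step, -69.7 kcal/mol, becomes -52.1 kcal/mol in free energy: the correction amounts to +17.6 kcal/mol. By itself the entropy term is +14.5 kcal/mol: of two molecules' translation and rotation only one molecule's is left in the product; zero-point energy and thermal enthalpy make up the other +3.1 kcal/mol of the correction. Taking every class together, over 22,021 computed steps in which two molecules become one, none larger than 28 non-hydrogen atoms, the corrections have their median at +18.1 kcal/mol; +16.1 kcal/mol to +19.7 kcal/mol holds four in five; without a class to go by, the estimate is the electronic reaction energy plus 18.1 kcal/mol, give or take 2.0 kcal/mol. The margin is too narrow for some kinds of joining, though, whose correction is only about 15 kcal/mol. In this one class 413 steps are counted: median correction +17.3 kcal/mol, four fifths of them between +15.5 kcal/mol and +18.9 kcal/mol; this step's own correction lies inside that range. The class's rule gives a further step's reaction energy in free energy as its electronic reaction energy plus 17.3 kcal/mol, give or take 1.8 kcal/mol (how far that range reaches from its median); it is the correction's spread that the margin measures: how accurate the reaction energy is at this level is another matter. For this step the coarser estimate is -51.6 kcal/mol, the computed value -52.1 kcal/mol: 0.5 kcal/mol away, inside the coarser rule's margin of 2.0 kcal/mol. The class's rule on this step: -69.7 kcal/mol plus 17.3 kcal/mol gives -52.4 kcal/mol, 0.3 kcal/mol from the computed -52.1 kcal/mol, inside the class's margin of 1.8 kcal/mol; of the two the class's rule lands nearer. With the geometries unchanged, a better level, ωB97M-V/def2-TZVP, gives this step an electronic reaction energy of -67.4 kcal/mol.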